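Student: Here is the step, `CC/[C:2]([C:7](=[OH+])[CH:1]=[CH2:5])=[CH:9]\C>>CC[C:2]1=[C:7](O)[CH+:1][CH2:5][C@H:9]1C`. Which bonds have to be made and broken, and what can I say about its barrier?

Tutor: One bond has to be made, C5-C9, and no bond has to be broken outright. As drawn, from left to right, this step is a Nazarov cyclisation. Take the reactant as drawn. It is an open-chain cation, a ketone protonated on oxygen, and the formal positive charge stands on that oxygen atom, which is doubly bonded to C7. C7 carries two unsaturated carbon arms. On one side it is bonded to C1, which bears one hydrogen and is doubly bonded to C5, a terminal methylene carbon. On the other side it is bonded to C2, which bears an ethyl group and is doubly bonded to C9. C9 bears one hydrogen and a methyl group. The two ends of this chain are C5 and C9, and these are the atoms that join. C1 and C5 carry no alkyl group; the ethyl group on C2 and the methyl group on C9 are the two alkyl groups on the chain. C5-C1 drops to a single bond, and C2-C9 drops to a single bond. C1-C7 is drawn as a single bond on both sides of the arrow. The product is a five-membered ring of C2, C7, C1, C5 and C9. New in it are a carbon-carbon double bond between C2 and C7, a hydroxyl group on C7, a formal positive charge on C1, and a stereocentre at C9.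

Counted from the reactant at its lowest located minimum: electronic energies, gas phase, geometries from B3LYP-D3(BJ)/def2-SVP throughout. This step's barrier is 16.3 kcal/mol at M06-2X/def2-TZVP and 15.7 kcal/mol at ωB97M-V/def2-TZVP: it moves by -0.6 kcal/mol. Among the 130 steps of its class computed alike the median move is -0.7 kcal/mol; between -1.4 kcal/mol and -0.2 kcal/mol lie eight of ten: this step lies inside that span. In eight of ten or more of these steps the class's median, added to the barrier at M06-2X/def2-TZVP, gave the barrier at ωB97M-V/def2-TZVP to within 0.7 kcal/mol: on a next step of the class computed alike allow for that much. On this step itself 16.3 kcal/mol with the median added gives 15.6 kcal/mol, 0.1 kcal/mol from the 15.7 kcal/mol at ωB97M-V/def2-TZVP: within that allowance; without the median added the miss is 0.6 kcal/mol; this step is one of the 130 steps counted.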